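`O=C(C(F)(F)F)[C:9]#[N+:1][S-:7].C[C:3](C)=[N:6]CC#N`

Take the bonds C9-N6 and S7-C3, and with them C9-N1 and N6-C3: which of these are made, and which are broken? Read it off the reaction as drawn: `O=C(C(F)(F)F)[C:9]#[N+:1][S-:7].C[C:3](C)=[N:6]CC#N>>C[C:3]1(C)[S:7][N:1]=[C:9](C(=O)C(F)(F)F)[N:6]1CC#N`.

The step drawn here, read from left to right, is a 1,3-dipolar cycloaddition of a nitrile sulfide to an imine.

On the left you have two molecules. The nitrile sulfide is `O=C([C:9]#[N+:1][S-:7])C(F)(F)F`: C9 is joined to N1 by a triple bond, and N1 carries S7 at its end. N1 bears a formal positive charge and S7 a formal negative one. On C9 sits a trifluoroacetyl group. The imine is `C[C:3](C)=[N:6]CC#N`: C3 and N6 share a double bond, C3 carries two methyl groups, and N6 carries a cyanomethyl group.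

On the right you have one molecule, `C[C:3]1(C)[S:7][N:1]=[C:9](C(=O)C(F)(F)F)[N:6]1CC#N`, with a ring of five atoms. The ring holds C3, S7, N1, C9 and N6 in that order. What is new in it? C9-N6 forms: the imine nitrogen joins the carbon with the trifluoroacetyl group. S7-C3 forms as well: the sulfur end joins the carbon with the two methyl groups. And what is gone? As drawn, no bond breaks outright. N6-C3 drops to a single bond. C9-N1 is drawn as a triple bond on the left and as a double bond on the right. The formal charges on N1 and S7 are gone from the drawing.

For both reaction energies the reactant side's energy is taken off the product side's: a difference between the separate, relaxed molecules of the two sides; throughout this class two molecules become one; everything here is at B3LYP-D3(BJ)/def2-SVP in the gas phase, the geometries and harmonic frequencies too. The electronic reaction energy of this step, -45.4 kcal/mol, becomes -41.7 kcal/mol with zero-point energy: the correction amounts to +3.7 kcal/mol. Every vibration keeps some energy even at absolute zero, its zero-point energy; one molecule made from two has more vibrations than the two had together. Whatever the class, over 22,029 computed steps in which two molecules become one, the largest with 28 non-hydrogen atoms, the corrections centre on a median of +4.5 kcal/mol, with four in five between +3.4 kcal/mol and +5.6 kcal/mol; for a step whose class is not counted, that gives: electronic reaction energy plus 4.5 kcal/mol, margin 1.1 kcal/mol. That margin comes from the classes counted, most of them cycloadditions, and holds less often outside them. The 69 steps counted for this class have their median correction at +3.9 kcal/mol, and four in five of the corrections lie between +3.4 kcal/mol and +4.7 kcal/mol; this step lies inside that range. To estimate the reaction energy with zero-point energy of a further step of this class, add 3.9 kcal/mol to its electronic reaction energy and allow 0.8 kcal/mol, that range's farthest reach from its median; neither margin says how accurate a reaction energy is at this level: each measures the spread of the correction. This step by the coarser rule: -40.9 kcal/mol, against -41.7 kcal/mol from the calculation, a gap of 0.8 kcal/mol, inside that rule's margin of 1.1 kcal/mol. By the class's median, -45.4 kcal/mol plus 3.9 kcal/mol, the estimate for this step is -41.5 kcal/mol: a gap of 0.2 kcal/mol to the computed -41.7 kcal/mol, inside the class's margin of 0.8 kcal/mol; the nearer estimate is the class's.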